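`Br[c:4]1[cH:1][cH:6]o[cH:7]1.COC(=O)[C:3](Cl)=[CH2:5]`

The ring of atoms in which the bonds change has six members, C6, C1, C4, C7, C5 and C3, and they come from the two molecules of `Br[c:4]1[cH:1][cH:6]o[cH:7]1.COC(=O)[C:3](Cl)=[CH2:5]>>COC(=O)[C@@:3]1(Cl)[C@@H:6]2O[C@@H:7]([C:4](Br)=[CH:1]2)[CH2:5]1`. The step drawn here, read from left to right, is a Diels-Alder reaction. On the left stands `Br[c:4]1[cH:1][cH:6]o[cH:7]1`, a furan: its carbons run C6, C1, C4, C7 in a chain closed by the ring oxygen, with bromine on C4 and a hydrogen on each of the other three. Beside it stands `[CH2:5]=[C:3](Cl)C(=O)OC`, an acrylate ester: C3 and C5 share a double bond, C3 carries chlorine and the methyl ester group, and C5 is a methylene end. Two bonds form: C6-C3, which ties the carbon bearing chlorine and the ester group to the chain end next to C1, and C7-C5, which ties the methylene end to the chain end next to the bromine-bearing C4. The drawn double bonds C6-C1, C4-C7 and C3-C5 each drop to a single bond, and C1-C4 rises to a double bond. On the right stands `COC(=O)[C@:3]1(Cl)[CH2:5][C@H:7]2O[C@@H:6]1[CH:1]=[C:4]2Br`, one bicyclic ether: a six-membered carbon ring spanned by an oxygen bridge. C6, C7, C3 and C5, all double-bond carbons on the left, are saturated carbons on the right. The product as drawn has three stereocentres: C3, C6 and C7. Both reaction energies are differences between the separate, relaxed molecules of the two sides, product side less reactant side; the class is one in which two molecules become one; energies, geometries and harmonic frequencies alike come from B3LYP-D3(BJ)/def2-SVP, gas phase; 298.15 K, every species an ideal gas at 1 atm. This step's reaction energy: -13.1 kcal/mol in electronic energy, 4.3 kcal/mol in free energy; the correction is +17.4 kcal/mol. The entropy term alone comes to +14.7 kcal/mol: the product is one molecule where two moved and turned freely, and that motion is now vibration; the remaining +2.7 kcal/mol of the correction comes from zero-point energy and thermal enthalpy. Over 22,021 computed steps of every class in which two molecules become one (up to 28 non-hydrogen atoms), the median correction is +18.1 kcal/mol, four in five from +16.1 kcal/mol to +19.7 kcal/mol; so a step of no known class is estimated by its electronic reaction energy plus 18.1 kcal/mol, with 2.0 kcal/mol as the margin. That margin comes from the classes counted, most of them cycloadditions, and does not hold for every class: many steps that join two molecules add only about 15 kcal/mol. In this one class 4,078 steps are counted: median correction +18.9 kcal/mol, four fifths of them between +17.3 kcal/mol and +19.7 kcal/mol; this step lies inside that range. With the class known, add 18.9 kcal/mol to a further step's electronic reaction energy to get the one in free energy, with a margin of 1.6 kcal/mol, as far as that range reaches from the median; what the margin covers is the correction's spread, not the error of a reaction energy. For this step the count of molecules alone leads to 5.0 kcal/mol, the calculation to 4.3 kcal/mol: a gap of 0.7 kcal/mol, inside the count's margin of 2.0 kcal/mol. By the class's median, -13.1 kcal/mol plus 18.9 kcal/mol, the estimate for this step is 5.8 kcal/mol: a gap of 1.5 kcal/mol to the computed 4.3 kcal/mol, inside the class's margin of 1.6 kcal/mol; the nearer estimate is the coarser one.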